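In the step `COC[C:8]#[N+:6][CH-:5]/[C:2](C1CC1)=[N:9]/C>>COC[c:8]1[n:9](C)[c:2](C2CC2)[cH:5][n:6]1`, one bond has to be made, C8-N9, and the drawing marks none that has to break. The step drawn here, read from left to right, is a ring closure of a C-imidoyl nitrile ylide to an imidazole.

Read from the left, the open chain runs through C8, N6, C5, C2 and N9. C8 carries the methoxymethyl group and is joined to N6 by a triple bond, and the formal positive charge stands on N6. C5 bears one hydrogen and the formal negative charge, and it links N6 to C2. C2 carries the cyclopropyl group and a double bond to N9, and N9 carries the methyl group. On the right, `COC[c:8]1[n:6][cH:5][c:2](C2CC2)[n:9]1C` holds a five-membered ring. C8 and N9 are the two ends of the chain, and these are the atoms that meet. The methoxymethyl, cyclopropyl and methyl groups stay on the atoms that bore them. C8-N6, drawn triple on the left, and C2-N9, drawn double, both stand as ring bonds on the right, and C5-C2, drawn single on the left, is a ring bond as well.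

In what comes, by bond order is meant the Wiberg bond order in the IAO basis, by charge the IAO charge. Several things are open. How close have C8 and N9 come at the transition state? How much of the new bond exists there, and what has become of C8-N6, C2-N9 and C5-C2 by then? Does charge pass between the two atoms that meet? How high is the climb, and where does the step end?

The optimised saddle point has a single imaginary frequency of 127i cm-1. Its two chain ends stand apart, with a C8-N9 distance of 2.61 Å at the transition state, and the path ends with a C8-N9 distance of 1.38 Å at the product end of the path. In terms of bonding, the new link shows a bond order of 0.17 for C8-N9 at the transition state, and C8-N9 has covered 9% of the way to its product bond order. Along the chain, the same structure carries a bond order of 2.03 for C8-N6, a bond order of 1.69 for C2-N9 and a bond order of 1.13 for C5-C2. On where this structure lies between reactant and product, the transition state is early.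

For the nitrogen end of the new link, the calculation has -0.33 e on N9 at the reactant end of the path and -0.33 e on N9 at the transition state. For the carbon end, it has -0.02 e on C8 at the reactant end of the path and 0.04 e on C8 at the transition state.

Now the height of the climb. Energies are given in free energy (harmonic, 1 atm) at B3LYP-D3(BJ)/def2-SVP in the gas phase and a barrier is counted from the reactant at its lowest located minimum, unless something else is named. In the calculation, keeping the structures of the saddle point and of the minima on both sides as B3LYP-D3(BJ)/def2-SVP gave them, the barrier in free energy (harmonic, 1 atm) above the reactant at its lowest located minimum in the gas phase is 2.5 kcal/mol at B3LYP-D3(BJ)/def2-SVP, 2.9 kcal/mol at B3LYP/6-31G(d), 2.8 kcal/mol at M06-2X/6-31G(d) and 2.0 kcal/mol at ωB97X-D/6-311+G(d,p).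

Does a surrounding continuum move that barrier? The barrier, counted from the reactant at its lowest located minimum, moves by 0.2 kcal/mol on the way from the gas phase into the SMD (solvation model based on density) continuum model of acetonitrile, at B3LYP-D3(BJ)/def2-SVP, in electronic energy: the two values count as about the same. The barrier, counted from the reactant at its lowest located minimum, moves by 0.2 kcal/mol on the way from the gas phase into the SMD (solvation model based on density) continuum model of toluene, at B3LYP-D3(BJ)/def2-SVP, in electronic energy: the two values count as about the same.

What remains is the end of the step, and the calculation places it at a reaction energy of -58.0 kcal/mol at B3LYP-D3(BJ)/def2-SVP in the gas phase, in free energy (harmonic, 1 atm), between the reactant and the product, each at its lowest located minimum.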